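The forecaster in this case had the drawn structures, the bonds that change, the level, the medium and the question put to it; it had no number from the calculation. The reaction as drawn is `C[C:7](=[O:6])[C@@H:3](c1ccoc1)[SiH3:2]>>C/[C:7]([O:6][SiH3:2])=[CH:3]/c1ccoc1`. The step drawn here, read from left to right, is a 1,3-shift of a silyl group from carbon to oxygen.

The structures can be read directly. In the reactant, C3 bears the silyl group, one hydrogen and a five-membered ring containing one oxygen atom. C3 is also joined to C7, the carbonyl carbon, which carries a methyl group and is doubly bonded to O6. On the product side, silicon is bonded to O6, and C3 and C7 are joined by a double bond. As drawn, Si2-C3 breaks and Si2-O6 forms in the same step, while C7-O6 drops to a single bond and C3-C7 rises to a double bond.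

The forecaster pictured one suprafacial migration, with silicon bound to C3 and O6 at once. It reasoned that the oxygen lone pair would attack silicon as the bond to carbon loosened. No radicals or ions should be needed. The forecaster expected the ring on C3 to stabilise the negative charge building at that carbon as silicon left. The same ring should conjugate with the new double bond of the product. The forecaster thought the methyl group on C7 innocent. The driving force should be a strong silicon-oxygen bond gained at the expense of a weaker silicon-carbon bond, and the step should be clearly exothermic. The small silyl group should offer little resistance to reaching the cyclic arrangement. From all this the forecaster inferred a single figure for the barrier.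

For the geometry, the forecaster guessed a separate length for each changing bond. The silicon-carbon bond should be stretched well beyond its normal length. The silicon-oxygen bond should already be substantially formed, though somewhat longer than in the product. The forecaster assumed that both bonds would be partly made and partly broken to a comparable degree. It concluded that the transition state would be central.

Turning to the calculation, what follows is electronic energy at ωB97M-V/def2-TZVP on geometries from B3LYP-D3(BJ)/def2-SVP in the gas phase wherever nothing else is named, with each barrier counted from the reactant at its lowest located minimum. For the step as a whole the calculation arrives at a reaction energy in electronic energy between the separate, relaxed molecules of the two sides at ωB97M-V/def2-TZVP//B3LYP-D3(BJ)/def2-SVP in the gas phase that comes to -11.1 kcal/mol. How high is the saddle point between the two sides? On the geometries optimised at B3LYP-D3(BJ)/def2-SVP, the saddle point's and those of the minima on both sides, the barrier in electronic energy above the reactant at its lowest located minimum in the gas phase comes to 31.9 kcal/mol at B3LYP-D3(BJ)/def2-SVP, 28.7 kcal/mol at M06-2X/def2-TZVP, 27.6 kcal/mol at PBE0-D3(BJ)/def2-TZVP, 31.3 kcal/mol at ωB97X-D/def2-TZVP and 28.6 kcal/mol at ωB97M-V/def2-TZVP. The blind forecast of 26.0 kcal/mol for the barrier in electronic energy above the reactant at its lowest located minimum at ωB97M-V/def2-TZVP//B3LYP-D3(BJ)/def2-SVP in the gas phase was 2.6 kcal/mol too low.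

The geometry is the next question, and the two bonds at silicon can be taken one at a time. The computed structures show, on the carbon side of silicon, Si2-C3 measuring 1.92 Å at the reactant end of the path, and then Si2-C3 measuring 2.28 Å at the transition state. The forecast of 2.35 Å for Si2-C3 was 0.07 Å too long, which counts as a hit. On the oxygen side the path ends with Si2-O6 measuring 1.68 Å at the product end of the path. On its way there it passes through Si2-O6 measuring 1.96 Å at the transition state, and the forecast of 1.95 Å for Si2-O6 was 0.01 Å too short, which counts as a hit.

Lengths alone leave open how the electrons are shared among these atoms, so two further measures are useful. By bond order is meant the Wiberg bond order in the IAO basis, by charge the IAO charge, at B3LYP-D3(BJ)/def2-SVP. The two atoms that become bonded to each other can be followed by their charges. For silicon the calculation assigns Si2 with a charge of 0.64 e at the reactant end of the path, and then Si2 with a charge of 0.77 e at the transition state. For the oxygen atom it assigns O6 with a charge of -0.40 e at the reactant end of the path, and then O6 with a charge of -0.49 e at the transition state.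

The bond orders at the saddle point cover all four bonds on the path. The two bonds at silicon come to a bond order of 0.41 for Si2-O6 and a bond order of 0.38 for Si2-C3. The two bonds of the carbon-carbon-oxygen chain come to a bond order of 1.28 for C3-C7 and a bond order of 1.40 for C7-O6.

What remains is how far the bonds have travelled between the two ends. Si2-O6 has made 50% of its change in bond order, and Si2-C3 has made 57% of its change in bond order. On average the two forming and breaking bonds stand at 54% of their change in bond order. The blind forecast that the transition state would be central holds: this is a central transition state.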